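Here is `CC[N+:3](=[CH2:9])[O-:7].CCN(C)[C:4]#[N:6]>>CCN(C)[C:4]1=[N:6][CH2:9][N:3](CC)[O:7]1`: which bonds have to be made and which broken, and between which labelled atoms?

The step drawn here, read from left to right, is a 1,3-dipolar cycloaddition of a nitrone to a cyano group. The bonds to make are C9-N6 and O7-C4. The new bond C9-N6 joins the methylene carbon of the nitrone to the nitrogen of the cyano group, and the new bond O7-C4 joins the nitrone oxygen to the cyano carbon. No pair of atoms loses its connection on the way across; what is given up is one bond out of each of two multiple bonds. C9-N3 drops to a single bond. N6-C4 is a triple bond on the left side and a double bond on the right side.

The left side holds two separate molecules. One is the nitrone, a neutral molecule that carries formal charges, plus on N3 and minus on O7. Its C9 is a methylene end with two hydrogens, and its N3 bears an ethyl group. The other molecule has its cyano group on a nitrogen that bears an ethyl group and a methyl group, and that nitrogen is bonded to C4. The right side holds one molecule, with a ring of five atoms, in the order C4, N6, C9, N3, O7, and with no formal charges.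

In this class two molecules become one; both reaction energies are differences between the separate, relaxed molecules of the two sides, product side less reactant side; the level is B3LYP-D3(BJ)/def2-SVP in the gas phase, for geometries and harmonic frequencies too; 298.15 K, every species an ideal gas at 1 atm; the entropy term means minus the temperature times the entropy of the product side less that of the reactant side, so lost entropy shows as a plus. This step has an electronic reaction energy of -35.7 kcal/mol; in free energy it stands at -18.9 kcal/mol: a correction of +16.8 kcal/mol. The entropy term, taken alone, is +14.0 kcal/mol: joining two molecules into one turns translation and rotation into vibration; what is left of the correction, +2.8 kcal/mol, is zero-point energy and thermal enthalpy. For the 30,148 computed steps of whatever class in which two molecules become one, the largest with 28 non-hydrogen atoms, the correction has a median of +18.1 kcal/mol, and four in five lie between +16.0 kcal/mol and +19.8 kcal/mol; for a similar step of a class not counted here the rule by the count of molecules says: add 18.1 kcal/mol to its electronic reaction energy; margin 2.1 kcal/mol. That margin comes from the classes counted, most of them cycloadditions, and does not hold for every class: many steps that join two molecules add only about 15 kcal/mol. Among 69 counted steps of this class the median correction is +16.5 kcal/mol; +15.8 kcal/mol to +17.2 kcal/mol holds four in five; this step lies inside that range. The class's rule gives a further step's reaction energy in free energy as its electronic reaction energy plus 16.5 kcal/mol, and its margin is 0.7 kcal/mol, that range's farthest reach from its median, which covers at least four in five of the counted steps; what the margin covers is the correction's spread, not the error of a reaction energy. For this step the estimate by the count of molecules is -17.6 kcal/mol, the computed value -18.9 kcal/mol: 1.3 kcal/mol away, inside the count's margin of 2.1 kcal/mol. The class's rule yields -35.7 kcal/mol plus 16.5 kcal/mol, that is -19.2 kcal/mol, and leaves 0.3 kcal/mol to the computed -18.9 kcal/mol: inside the class's margin of 0.7 kcal/mol; of the two the class's rule lands nearer.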